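`C[SiH:4](C)[CH2:7]/[CH:9]=[CH:6]/Oc1ccccc1>>C[SiH:4](C)[C@H:6](Oc1ccccc1)[CH:9]=[CH2:7]`

`CC(C)(C)/[CH:6]=[CH:9]/[CH2:7][SiH:4](C)C>>CC(C)(C)[C@H:6]([SiH:4](C)C)[CH:9]=[CH2:7]`

As drawn, from left to right, either reaction is a 1,3-silyl shift of an allylsilane.

The single change between the two structures is the group on C6. The phenoxy member carries a phenoxy group there, bonded to C6 through its oxygen atom, and the tert-butyl member carries a tert-butyl group, bonded to C6 through a central carbon that holds three methyl groups. The remainder of each reactant is drawn alike. Si4 bears two methyl groups and one hydrogen and is bonded to the methylene carbon C7. C7 is bonded to C9, and C9 is joined to C6 by a double bond. In both reactions, Si4-C6 forms and Si4-C7 breaks. C7-C9 rises to a double bond, and C9-C6 drops to a single bond. The varied group therefore sits directly on a reacting atom, the one that gains the bond to silicon, and it stays attached to that atom from reactant to product. In each product, C6 holds one hydrogen, the silyl group through Si4, the varied group and C9. C9 and C7 form a vinyl group, with C7 as its terminal methylene carbon.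

Each structure is the one optimised at B3LYP-D3(BJ)/def2-SVP, whatever the level of its energy; the numbers compared are electronic energies in the gas phase; a barrier means, for both members, the height above the reactant at its lowest located minimum; no lower barrier is named where the two lie within 1.0 kcal/mol.

The phenoxy member's barrier stands at 53.1 kcal/mol and the tert-butyl member's at 52.1 kcal/mol at B3LYP-D3(BJ)/def2-SVP: the two lie 1.0 kcal/mol apart, too close to call.

The barriers at ωB97M-V/def2-TZVP are 51.7 kcal/mol for the phenoxy member and 49.9 kcal/mol for the tert-butyl member: the tert-butyl member has the lower one, by 1.8 kcal/mol.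

Going from B3LYP-D3(BJ)/def2-SVP to ωB97M-V/def2-TZVP, the barrier of the phenoxy member moves by -1.4 kcal/mol, that of the tert-butyl member by -2.2 kcal/mol; the gap, the tert-butyl member's barrier less the phenoxy member's, goes from -1.0 kcal/mol to -1.8 kcal/mol: a move of 0.8 kcal/mol.

Over 245 counted pairs, made of 186 reactions of this class, barriers move by 0.8 kcal/mol in the median, gaps by 0.5 kcal/mol, each taken without its sign; in eight of ten pairs the gap moves by 1.5 kcal/mol at most; of the 158 pairs whose gap is called at B3LYP-D3(BJ)/def2-SVP, the order is kept at ωB97M-V/def2-TZVP by 135, turned round by none and too close to call for 23; the count holds this pair too.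

With a further pair of the class in view, the gap at ωB97M-V/def2-TZVP is usually found within 1.5 kcal/mol of the gap at B3LYP-D3(BJ)/def2-SVP; a single barrier moves further, though by less than twice as much: 0.8 kcal/mol in the median against 0.5 kcal/mol; the 1.5 kcal/mol comes from the spread of the gaps' moves and holds nothing of the error of either level.

The gap of this pair moves by 0.8 kcal/mol, which lies within the 1.5 kcal/mol of eight in ten; too close to call at B3LYP-D3(BJ)/def2-SVP, the pair's order is called at ωB97M-V/def2-TZVP: the tert-butyl member has the lower barrier.

How often such an estimate holds was counted on some computed cases of the class; for further cases it may hold less often.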